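I start with what the forecaster could see: the structures, the bonds that change, the level and the medium. It could see no number from the calculation. The reaction as drawn is `Cl[c:4]1o[cH:7][cH:2][cH:5]1.CO/[CH:9]=[CH:3]/C#N>>CO[C@H:9]1[C@:4]2(Cl)O[C@@H:7]([CH:2]=[CH:5]2)[C@@H:3]1C#N`. The step drawn here, read from left to right, is a Diels-Alder reaction. Partner A is `Cl[c:4]1[cH:5][cH:2][cH:7]o1`, which bears C2, C4, C5 and C7, and partner B is `CO/[CH:9]=[CH:3]/C#N`, which bears C3 and C9.

I go through the atoms. C4 carries the chlorine. C7 carries a hydrogen, and so do C2 and C5. Those four carbons sit with one oxygen in a five-membered ring. C4 and C7 are the two ring carbons bonded to that oxygen. On the other side, C9 carries the methoxy group and C3 carries the cyano group. Two bonds form: C4-C9 and C7-C3. The oxygen ends up as a bridge between C4 and C7. C5-C2 rises to a double bond. C4-C5 and C2-C7 drop to single bonds. C9-C3 drops to a single bond. The reacting atoms form a ring of six atoms, and this is the exo path.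

Now the reasoning from there. The forecaster reasoned that the cyano group on C3 would withdraw and the methoxy group on C9 would donate. It judged the alkene only moderately activated for that reason. It thought the ring would be reluctant to give up its stabilization, and it thought the chlorine on C4 would deactivate it further. The forecaster expected a sluggish diene. It expected the lost freedom of two molecules joining to add to the electronic barrier.

The forecaster expected the two forming bonds to be unequal. It reasoned that polarization would favour C7-C3, and it expected that bond to be the shorter one. It expected C4-C9 between two substituted carbons to be electronically less favoured and longer. The forecaster expected both bonds to be clearly engaged, so it expected the transition state around the middle of the path.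

Now I turn to the calculation. I take the energy first, and I take it in parts. Unless the sentence names something else, read every energy as free energy (harmonic, 1 M) at ωB97M-V/def2-TZVP on geometries from B3LYP-D3(BJ)/def2-SVP in the gas phase and every barrier as measured from the separated molecules. The path runs in one stage. I begin with the bending: the calculation needs 24.8 kcal/mol of electronic energy to distort partner A into its transition-state shape at B3LYP-D3(BJ)/def2-SVP in the gas phase. Partner B takes 19.2 kcal/mol of electronic energy to distort partner B into its transition-state shape at B3LYP-D3(BJ)/def2-SVP in the gas phase. The partners then meet with an electronic interaction energy of -22.3 kcal/mol between the two distorted partners at the transition state at B3LYP-D3(BJ)/def2-SVP in the gas phase. The 24.8 kcal/mol of electronic energy to distort partner A, the 19.2 kcal/mol of electronic energy to distort partner B and the electronic interaction energy of -22.3 kcal/mol between them add up to the barrier of 21.7 kcal/mol in electronic energy above the separated molecules at B3LYP-D3(BJ)/def2-SVP in the gas phase. Free energy is the quantity I want, and the computed climb is a 36.7 kcal/mol barrier in free energy (harmonic, 1 M) above the separated molecules at ωB97M-V/def2-TZVP//B3LYP-D3(BJ)/def2-SVP in the gas phase. The blind forecast of 31.0 kcal/mol for the barrier in free energy (harmonic, 1 M) above the separated molecules at ωB97M-V/def2-TZVP//B3LYP-D3(BJ)/def2-SVP in the gas phase lies 5.7 kcal/mol under the calculated value. The whole step carries a 4.5 kcal/mol reaction energy in free energy (harmonic, 1 M) between the separate, relaxed molecules of the two sides at ωB97M-V/def2-TZVP//B3LYP-D3(BJ)/def2-SVP in the gas phase.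

Now the geometry of the saddle point. I look at the bond on the chlorine-bearing carbon. The optimised structure has a C4-C9 distance of 2.09 Å at the transition state. The forecast of 2.40 Å for C4-C9 is 0.31 Å longer than the calculated value. Then the bond at C7 shows a C7-C3 distance of 2.14 Å. The forecast of 2.15 Å for C7-C3 is 0.01 Å longer than the calculated value and counts as a hit. C4-C9 at the transition state, 2.09 Å, is shorter than C7-C3, 2.14 Å. On the product side I find a C4-C9 distance of 1.58 Å at the product end of the path and a C7-C3 distance of 1.58 Å.

Now the orbitals. Partner A has the HOMO of partner A at -6.3 eV at B3LYP-D3(BJ)/def2-SVP and the LUMO of partner A at -0.1 eV at B3LYP-D3(BJ)/def2-SVP. Partner B has the HOMO of partner B at -6.8 eV at B3LYP-D3(BJ)/def2-SVP and the LUMO of partner B at -1.1 eV at B3LYP-D3(BJ)/def2-SVP. The gap from the HOMO of partner A to the LUMO of partner B at B3LYP-D3(BJ)/def2-SVP, 5.2 eV, is smaller than the gap from the HOMO of partner B to the LUMO of partner A at B3LYP-D3(BJ)/def2-SVP, 6.8 eV.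

I need one convention before I go on. By bond order is meant the Wiberg bond order in the IAO basis, by charge the IAO charge, at B3LYP-D3(BJ)/def2-SVP. What happens to the charge? Partner A has given up 0.09 e of charge at the transition state, and partner B has taken up 0.09 e of charge at the transition state.

How far have the bonds come? The saddle point has a C4-C9 bond order of 0.44 at the transition state and a C7-C3 bond order of 0.42. Inside the ring I read a C5-C2 bond order of 1.59, a C4-C5 bond order of 1.22 and a C2-C7 bond order of 1.27. The alkene bond stands at a C9-C3 bond order of 1.29. C4-C9 has made 49% of its change in bond order, and C7-C3 has made 45% of its change in bond order. On average the two forming bonds stand at 47% of their change in bond order. The blind forecast that the transition state would be central holds: the transition state is central.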